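Student: If I only had the drawings of this furan closing to its bicyclic isomer, how high a barrier would I have to reckon with, and what does the saddle point look like?

Tutor: Let us begin with what the forecaster could see, and what not. It had the two structures, `C[c:1]1o[cH:5][c:9](O)[c:6]1N` and `C[C@@:1]12O[C@@H:5]1[C:9](O)=[C:6]2N`, the bonds that change, the level and the medium. It had no energy, no length and no bond order from the calculation.

The drawings themselves say a good deal. The reactant is a five-membered ring with one oxygen atom. C1 carries the methyl group, C6 the amino group and C9 the hydroxy group, and C5 carries a hydrogen. C1 and C5 both sit next to the ring oxygen. In the product the C1-C5 bond forms, so the ring is divided into a three-membered ring with the oxygen and a four-membered ring of carbons. No bond breaks. C9-C6 rises to a double bond, while C9-C5 drops to a single bond and C1-C6 drops to a single bond.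

From this the forecaster reasoned that nothing should make the step easy. It argued that the stabilisation of the delocalised ring would have to be given up while two small rings are built at once. It expected C1 and C5 to turn from planar to pyramidal. The forecaster thought the substituents would help the product somewhat, yet it expected the product to lie well above the reactant. It reasoned that the reverse opening should have a barrier of its own, so the forward barrier should exceed the reaction energy. The forecaster assumed that the cost would already be paid at the saddle point, so it expected a late transition state. It guessed that C1-C5 would have closed the greater part of its gap there.

Now to the geometry of the saddle point. The optimised structure has C1-C5 at 1.97 Å at the transition state, and it has a single imaginary frequency of 585i cm-1. On that distance, the blind forecast of 1.90 Å for C1-C5 at the transition state came out 0.07 Å too short, which counts as a hit. For reference, the closed bicycle shows C1-C5 at 1.46 Å at the product end of the path.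

A word on terms comes next: by bond order is meant the Wiberg bond order in the IAO basis, by charge the IAO charge, at B3LYP-D3(BJ)/def2-SVP. The new bond is described by a C1-C5 bond order of 0.44 at the transition state, and C1-C5 has made 38% of its change in bond order. Around the ring the calculation finds a C9-C6 bond order of 1.57 and a C1-C6 bond order of 1.02. As to where the saddle point lies along the path, the blind forecast that the transition state would be late does not hold: this is an early transition state.

That leaves the energies, and for them a convention: the level is ωB97M-V/def2-TZVP//B3LYP-D3(BJ)/def2-SVP in the gas phase and the energies are given in electronic energy, unless something else is named; a barrier is counted from the minimum at the reactant end of the path. Between the two minima lies a reaction energy in electronic energy between the minima at the two ends of the path at ωB97M-V/def2-TZVP//B3LYP-D3(BJ)/def2-SVP in the gas phase that comes to 54.4 kcal/mol. The climb to the saddle point comes out as a 90.1 kcal/mol barrier in electronic energy above the minimum at the reactant end of the path at ωB97M-V/def2-TZVP//B3LYP-D3(BJ)/def2-SVP in the gas phase. The blind forecast of 58.0 kcal/mol for the barrier in electronic energy above the minimum at the reactant end of the path at ωB97M-V/def2-TZVP//B3LYP-D3(BJ)/def2-SVP in the gas phase came out 32.1 kcal/mol too low.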